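Picture the forecaster's first glance at the structures, the same glance you get now: `C[C:3](=[O:6])[O:8][C@@H:7](c1ccco1)[CH2:1]C=O>>C[C:3]([OH:6])=[O:8].O=C/[CH:1]=[CH:7]\c1ccco1`. As drawn, from left to right, this step is an ester pyrolysis (syn elimination of an acid from a carboxylic or carbonic ester). Read the left side with me. C3 carries a methyl group, is double-bonded to O6 and single-bonded to O8. O8 links on to C7, which bears a furan ring. C7 is joined to C1, which bears a formyl group and the hydrogen H1. On the right stand the acid, in which C3-O6 drops to a single bond and C3-O8 rises to a double bond, and an unsaturated aldehyde in which C1-C7 rises to a double bond. Three drawn bonds are at stake: H1-O6 forms, and H1-C1 and C7-O8 break.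

What would a forecaster make of that? The forecaster reasoned that O6 would reach back over the chain and collect H1 from C1 in one cyclic movement. The forecaster pictured a ring of six atoms and no intermediate on the way.

How high should the barrier be? The forecaster argued that the furan ring would spread the positive charge building at C7 as the carbon-oxygen bond lengthens. The forecaster reasoned that the formyl group would make H1 more acidic and would assist the proton transfer. The forecaster judged that both groups should bring the barrier below that of a plain alkyl acetate. A high-temperature process was still expected.

And the geometry? The forecaster assumed that heterolysis of the carbon-oxygen bond would run ahead of the proton transfer. The furan ring should accentuate that, so C7-O8 should be stretched rather long at the saddle point. H1 should sit between C1 and O6, with the new H1-O6 bond still well extended. The forecaster concluded that the transition state should be central.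

Now to the calculation. Unless something else is named, barriers are counted from the reactant at its lowest located minimum and given in electronic energy, in the gas phase, at ωB97M-V/def2-TZVP//B3LYP-D3(BJ)/def2-SVP. What sort of path do you get? The path runs in one stage, and the saddle point has a single imaginary frequency of 1145i cm-1. What moves in that mode? Of the stretching of the three forming and breaking bonds in the imaginary mode, H1-O6 makes up 52%; of the stretching of the three forming and breaking bonds in the imaginary mode, H1-C1 makes up 47%; of the stretching of the three forming and breaking bonds in the imaginary mode, C7-O8 makes up 1%.

How high is the saddle point? The climb comes out as a 44.8 kcal/mol barrier at ωB97M-V/def2-TZVP//B3LYP-D3(BJ)/def2-SVP in the gas phase, in electronic energy, above the reactant at its lowest located minimum. The blind forecast of 37.0 kcal/mol for the barrier in electronic energy above the reactant at its lowest located minimum at ωB97M-V/def2-TZVP//B3LYP-D3(BJ)/def2-SVP in the gas phase proved 7.8 kcal/mol too low. For the step as a whole, you have a reaction energy of 13.1 kcal/mol at ωB97M-V/def2-TZVP//B3LYP-D3(BJ)/def2-SVP in the gas phase, in electronic energy, between the separate, relaxed molecules of the two sides.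

Now the stretched bonds, one at a time. Take the carbon-oxygen bond: the optimised structures give a C7-O8 distance of 1.46 Å at the reactant end of the path and a C7-O8 distance of 2.01 Å at the transition state. The forecast of 2.15 Å for C7-O8 proved 0.14 Å too long, which counts as a hit. Next, the hydrogen in transit. On its carbon side, the calculation has an H1-C1 distance of 1.10 Å at the reactant end of the path and an H1-C1 distance of 1.30 Å at the transition state. On its oxygen side, the path ends at an H1-O6 distance of 0.98 Å at the product end of the path, and the saddle point has an H1-O6 distance of 1.33 Å at the transition state. The forecast of 1.35 Å for H1-O6 proved 0.02 Å too long, which counts as a hit.

How far have the bonds come at that point? The bond orders are of Wiberg's kind, in the IAO basis and the charges are IAO charges, at B3LYP-D3(BJ)/def2-SVP. The saddle point has an H1-O6 bond order of 0.34 at the transition state, an H1-C1 bond order of 0.49 and a C7-O8 bond order of 0.35. Around the rest of the ring you find a C1-C7 bond order of 1.20, an O8-C3 bond order of 1.44 and a C3-O6 bond order of 1.44. C7-O8 has made 60% of its change in bond order, H1-C1 has made 48% of its change in bond order, and H1-O6 has made 42% of its change in bond order. On average the three forming and breaking bonds stand at 50% of their change in bond order. The blind forecast that the transition state would be central holds: the transition state is central.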